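The forecaster could see two drawn structures, the list of bonds that change, and nothing from the computer. The reactant is `C=C(N)N(C)C`, an alkene carbon that carries an amino group and a dimethylamino group. The product is `C=C(N)[N@@H+]([CH2-])C`, in which the nitrogen bears a hydrogen and a formal positive charge and the neighbouring carbon a formal negative charge. With labels the step reads `C=C(N)[N:5](C)[CH3:4]>>C=C(N)[N@H+:5](C)[CH2-:4]`. C4-H4 breaks and N5-H4 forms, and C4 and N5 are bonded to each other throughout. H4, C4 and N5 therefore make up a ring of three atoms at the transition state. No energy and no distance was on view.

The forecaster reasoned that a hydrogen bridging two directly bonded atoms would be costly to move, with both partial bonds bent away from their usual directions. It reasoned that the lone pair on N5 is shared with the double bond in the reactant, and that this sharing would be given up when N5 takes on H4. The forecaster thought the carbanion at C4 would have nothing to steady it beyond the cationic nitrogen next door. The product should therefore sit high above the reactant, in the forecaster's view. From that the forecaster concluded that the transition state would look like the product, with H4 expected to sit closer to N5 than to C4. The barrier was expected to come out somewhat above the energy cost of the reaction itself.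

The saddle point and the energies are the RGD1 data set's: electronic energies at B3LYP-D3/TZVP in the gas phase, each side as the set optimised it. The set assigned the saddle point to this reaction with a trained classifier and reports no path followed from it at a DFT level. Bond orders (Wiberg, IAO basis) and IAO charges are ours, at B3LYP-D3(BJ)/def2-SVP on the set's geometries.

The geometry of the three-atom ring comes before the energies. The optimised saddle point has N5-H4 measuring 1.12 Å at the transition state. On this new bond to nitrogen, the forecast of 1.27 Å for N5-H4 is 0.15 Å longer than the calculated value and counts as a hit. The bond being given up by the methyl carbon appears as C4-H4 measuring 1.46 Å. The forecast of 1.40 Å for C4-H4 is 0.06 Å shorter than the calculated value and counts as a hit.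

Bond orders describe the same picture in another currency. The analysis finds a bond order of 0.57 for N5-H4 and a bond order of 0.31 for C4-H4. On how far each has come: N5-H4 stands at 64% of its change in bond order, and C4-H4 stands at 67% of its change in bond order. For the pair, the two forming and breaking bonds have made 66% of their change in bond order on average. As to where the saddle point stands between the two sides, the blind forecast that the transition state would be late holds: the transition state is late.

Now the energies. The hydrogen shift comes with a reaction energy of 63.8 kcal/mol. For the way back the calculation gives a 20.5 kcal/mol reverse barrier above the product. In the forward direction the hydrogen shift has a barrier above the reactant that comes to 84.3 kcal/mol. Regarding that height, the blind forecast of 66.0 kcal/mol for the barrier lies 18.3 kcal/mol under the calculated value.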